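`[Rh+2:5]<-1<-2<-3<-4(<-[cH]5[cH]1[cH]2[cH]4[cH-]35)(<-[n:3]1c(nccc1-c1[cH:6]c2[nH]nc3c2c(c1)Oc1c(cccc1)N3)N(C)C)[O:1]C(C(C)(C)C)=[O:4]`

Our organic partner is a benzene ring fused to a five-membered ring with adjacent nitrogens and, through an oxygen and a nitrogen carrying hydrogen, to a seven-membered ring that holds another benzene ring. On the first benzene ring sits a pyrimidine with a dimethylamino group beside N3, and through N3 the whole partner hangs on rhodium. We put the step on the board: `[Rh+2:5]<-1<-2<-3<-4(<-[cH]5[cH]1[cH]2[cH]4[cH-]35)(<-[n:3]1c(nccc1-c1[cH:6]c2[nH]nc3c2c(c1)Oc1c(cccc1)N3)N(C)C)[O:1]C(C(C)(C)C)=[O:4]>>[Rh+2:5]<-1<-2<-3<-4<-5([c:6]6c(cc7Oc8c(cccc8)Nc8c7c6[nH]n8)-c6[n:3]1c(N(C)C)ncc6)(<-[O:1]=C(C(C)(C)C)[OH:4])<-[cH-]1[cH]5[cH]2[cH]4[cH]31`. In kind, the step is a metalation of an aromatic carbon by rhodium, with the proton passed to a bound carboxylate. We look at the metal first: the ligands on Rh5 at the start include cyclopentadienyl and pivalate. Behind geometries and energies stands the neural network potential OrbMol v2. The pivalate holds Rh5 through O1 and leaves O4 free, with its tert-butyl group on the carbon between them. C6 stands on the benzene ring, next to the carbon that carries the pyrimidine. In the drawing Rh5-C6 and H6-O4 form while C6-H6 breaks. Once Rh5-C6 exists, Rh5, N3 and C6 share a five-membered ring with the carbons that join pyrimidine and benzene.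

Does C6 already sit on the metal before its hydrogen leaves? At the start C6 touches Rh5, though the drawing shows no bond. How far has the hydrogen gone at the transition state, and does it travel in a line from carbon to oxygen? In the first minimum C6-H6 is 1.08 Å, at the saddle point 1.28 Å. H6-O4 is 1.33 Å at the saddle point and 0.98 Å in the second minimum. The angle C6-H6-O4 measures 175° at the saddle. How far along is the carbon on its way to the metal? Rh5-C6 measures 2.11 Å at the transition state, against 2.31 Å in the first minimum and 2.01 Å in the second minimum. What do the other ligand atoms do meanwhile? Rh5-N3 is 2.14 Å in the first minimum, 2.14 Å in the transition structure and 2.13 Å in the second minimum, and Rh5-O1 passes from 2.06 Å in the first minimum to 2.10 Å at the saddle and to 2.15 Å in the second minimum. How does the new ring sit around the metal? The angle O1-Rh5-C6 is 90° at the saddle point, while the angle N3-Rh5-C6 runs from 78° at the saddle point to 79° in the second minimum.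

Before we read the energies, we fix what the system is. The complex is a cation with one charge, computed without a counterion. Opening the carboxylate chelate comes before this step and is not in the barrier. OrbMol v2 was fitted to ωB97M-V/def2-TZVPD; a small network trained at this level on similar steps corrected its electronic energies. Now the energies go on the board. Counting starts at the starting minimum, in gas-phase electronic energy. Climbing from the first minimum, we meet a 7.1 kcal/mol barrier. The barrier is that of a single starting conformer. The end lies 9.8 kcal/mol below the start. We add one note: electronic energies include no zero-point energy, while a hydrogen moves in this step. The earlier and later steps of the cycle were not computed.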